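`C=C(/[CH:3]=[CH:8]\O)[NH:5]O`

Four atoms make up the ring in which the bonds change at the saddle point, and it runs from N5 through the carbon that bears the methylene group, on to C3 and C8, and back to N5. The starting material is `C=C(/[CH:3]=[CH:8]\O)[NH:5]O`. In it N5 carries a hydroxyl group and a hydrogen, and it hangs on the same carbon as the C3 end of the enol double bond. C8, the other end of that double bond, carries a hydroxyl group of its own.

In the step, the N5-C8 bond forms. The C8-C3 double bond drops to a single bond. The product is drawn as `C=C1[CH-:3][C@H:8](O)[N@H+:5]1O`, with a formal positive charge on N5 and a formal negative charge on C3, both inside the new ring.

The saddle point and the minima on both sides of it were located at B3LYP-D3(BJ)/def2-SVP in the gas phase. Two other levels were then applied as single points on those same structures. For someone who wants to quote a barrier for this ring closure, the open questions are practical ones. How high is the climb? How much does the number move when the level changes? Which way does it move?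

One convention comes before any number: energies are given in electronic energy at B3LYP-D3(BJ)/def2-SVP in the gas phase, unless something else is named, and a barrier is counted from the minimum at the reactant end of the path.

The shifts come next, one level after the other. The calculation shows that going from B3LYP-D3(BJ)/def2-SVP to M06-2X/def2-TZVP//B3LYP-D3(BJ)/def2-SVP, in electronic energy in the gas phase, moves the barrier, counted from the minimum at the reactant end of the path, by 0.2 kcal/mol, which counts as about the same. For the other level the calculation shows that going from B3LYP-D3(BJ)/def2-SVP to ωB97M-V/def2-TZVP//B3LYP-D3(BJ)/def2-SVP, in electronic energy in the gas phase, lowers the barrier, counted from the minimum at the reactant end of the path, by 1.8 kcal/mol.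

Now the barriers themselves, in the same order of levels. According to the calculation, the barrier in electronic energy above the minimum at the reactant end of the path in the gas phase, always with the saddle point and the minima on both sides as optimised at B3LYP-D3(BJ)/def2-SVP, comes to 64.9 kcal/mol at B3LYP-D3(BJ)/def2-SVP, 64.8 kcal/mol at M06-2X/def2-TZVP and 63.2 kcal/mol at ωB97M-V/def2-TZVP.

What remains is the energy of the ring-closed product against the open chain. At the geometry's own level the calculation gives a reaction energy of 51.9 kcal/mol in electronic energy between the minima at the two ends of the path at B3LYP-D3(BJ)/def2-SVP in the gas phase. The next level in the order gives a reaction energy of 48.8 kcal/mol in electronic energy between the minima at the two ends of the path at M06-2X/def2-TZVP//B3LYP-D3(BJ)/def2-SVP in the gas phase. The remaining level gives a reaction energy of 48.1 kcal/mol in electronic energy between the minima at the two ends of the path at ωB97M-V/def2-TZVP//B3LYP-D3(BJ)/def2-SVP in the gas phase.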